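`CC(C)/[CH:3]=[S+:9]/[O-:8].Fc1ccccc1[C:1]#[CH:7]`

An isopropyl group and a hydrogen sit on C3 of `CC(C)/[CH:3]=[S+:9]/[O-:8]`, and across the C3-S9 double bond the isopropyl group stands trans to O8. C3 is one end of a chain of three atoms, C3, S9 and O8, in which the sulfur carries a formal positive charge and the terminal oxygen a formal negative charge. The other reactant, the terminal alkyne `[CH:7]#[C:1]c1ccccc1F`, has a triple bond between C1 and C7. C1 bears an aromatic ring with a fluorine on the ring carbon adjacent to the point of attachment, and C7 bears a hydrogen. The whole change, with its atoms labelled, is `CC(C)/[CH:3]=[S+:9]/[O-:8].Fc1ccccc1[C:1]#[CH:7]>>CC(C)[C@H:3]1[S:9][O:8][CH:7]=[C:1]1c1ccccc1F`.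

In the single step drawn, two bonds form: C3-C1 at the carbon end of the chain and O8-C7 at its oxygen end. In the same step, C3-S9 drops to a single bond and the triple bond C1-C7 drops to a double bond. The reacting atoms make up a ring of five atoms at the transition state.

The product is `CC(C)[C@H:3]1[S:9][O:8][CH:7]=[C:1]1c1ccccc1F`, a neutral molecule drawn without formal charges. Its five-membered ring runs from C3 through S9, O8, C7 and C1 back to C3, so that sulfur and oxygen stand next to each other in the ring. The isopropyl group and the hydrogen stay on C3, which is now a saturated stereocentre drawn in one configuration. The fluorine-bearing aromatic ring stays on C1, one end of the ring's double bond. The hydrogen stays on C7, the other end of that double bond, which is also bonded to O8.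

For this reaction's class there is a card, counted over 49 reactions that we computed ourselves; as drawn, each is a 1,3-dipolar cycloaddition of a sulfine (a thiocarbonyl oxide) to an alkyne, and each has a path that joins its two ends; all of them are computed here along the path that bonds the substituted carbon of the alkyne to the carbon end of the dipole, and vary in the group trans to the oxygen on the thiocarbonyl S-oxide's hydrogen-bearing carbon and in the group on the triple bond; of this reaction the same holds, and the card was counted without it. Energies are electronic energies at ωB97M-V/def2-TZVP//B3LYP-D3(BJ)/def2-SVP in the gas phase; a barrier counts from the separated molecules. The card's barriers have a median of 16.8 kcal/mol, which is the card's estimate for this reaction; eight of ten lie between 14.8 kcal/mol and 23.4 kcal/mol. How far such an estimate carries, the members show: left out in turn and given the median of the others, they are missed by 2.6 kcal/mol on the mean; for 53% of them the estimate lies within two kcal/mol. Calculated, this reaction's barrier is 20.7 kcal/mol. Against the card's middle eight tenths this barrier lies inside the span. The estimate missed by 3.9 kcal/mol, too low; that is larger than the card's mean error of 2.6 kcal/mol. At the saddle point, for C3-C1 eight of ten of the card's reactions have 2.29 Å to 2.43 Å; their median, the estimate, is 2.35 Å, and the calculation gives 2.39 Å, 0.04 Å from it; for O8-C7 eight of ten of the card's reactions have 1.92 Å to 2.09 Å; their median, the estimate, is 2.02 Å, and the calculation gives 1.94 Å, 0.08 Å from it. Which of the two forming bonds is the longer, the estimate has right: C3-C1. Judged by how far the bond changes have come, the transition state is early.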